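`O=[S:3]1(=O)[CH2:4][CH:8]=[CH:9][CH:5]=[C:10](Br)[CH2:2]1>>O=[S:3]=O.Br[C:10](/[CH:5]=[CH:9]\[CH:8]=[CH2:4])=[CH2:2]`

`CO[C:10]1=[CH:5][CH:9]=[CH:8][CH2:4][S:3](=O)(=O)[CH2:2]1>>CO[C:10](/[CH:5]=[CH:9]\[CH:8]=[CH2:4])=[CH2:2].O=[S:3]=O`

The pair shown is made of two reactions of a single class: from left to right as drawn, a cheletropic loss of sulfur dioxide from a 2,7-dihydrothiepine 1,1-dioxide to a hexa-1,3,5-triene whose middle double bond is cis along the chain each time.

Both reactions have the same skeleton on the left-hand side: a seven-membered ring of one sulfur and six carbons, with two oxygens on the sulfur. Both have two molecules on the right-hand side: free sulfur dioxide and an open chain of six carbons. C4-S3 breaks and C2-S3 breaks, and S3 stands alone with its two oxygens. The left-hand side has its carbon-carbon double bonds at C8-C9 and C5-C10. On the right-hand side, C8-C9 drops to a single bond and C5-C10 drops to a single bond. C4-C8 rises to a double bond, C9-C5 rises to a double bond and C10-C2 rises to a double bond. C4 and C2 are the two methylene ends of the chain. The one change from one member to the other is the group on C10: a bromine atom in the bromo member, a methoxy group in the methoxy member. It sits on C10 on both sides. C10 is itself an atom whose bonds change, as the carbon shared by C5-C10 and C10-C2, and it stands next to C2, the carbon of the broken C2-S3.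

The four numbers rest on the structures optimised at B3LYP-D3(BJ)/def2-SVP; two reaction energies within 1.0 kcal/mol of each other are too close to call; otherwise the more negative one is named as the lower; the four reaction energies are electronic energies, computed for the gas phase; for both members the reaction energy is taken between the separate, relaxed molecules of the two sides, right-hand side less left-hand side.

At B3LYP-D3(BJ)/def2-SVP, 13.2 kcal/mol is computed as the reaction energy of the bromo member, 12.8 kcal/mol as that of the methoxy member; the two differ by 0.4 kcal/mol: too close to call.

Taken at ωB97M-V/def2-TZVP, the reaction energy is 20.2 kcal/mol in the bromo member's case and 21.4 kcal/mol in the methoxy member's; the bromo member's reaction energy is the lower of the two, by 1.2 kcal/mol.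

On paper, the methoxy member's reaction forwards and the bromo member's backwards add up to an exchange, whose energy is the methoxy member's reaction energy less the bromo member's.

The step from B3LYP-D3(BJ)/def2-SVP to ωB97M-V/def2-TZVP changes the reaction energy of the bromo member by +7.0 kcal/mol and that of the methoxy member by +8.6 kcal/mol; the difference between the two changes by 1.6 kcal/mol, from -0.4 kcal/mol to +1.2 kcal/mol.

Within the class (128 counted pairs from 92 reactions), 0.5 kcal/mol is the median size of a difference's change, 7.9 kcal/mol that of a reaction energy's shift; in eight pairs out of ten the change is 1.0 kcal/mol or less; ranking is possible at B3LYP-D3(BJ)/def2-SVP for 82 pairs: at ωB97M-V/def2-TZVP the ranking comes out the same in 66, opposite in none, too close to call in 16; this pair was itself counted.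

Given a further pair from this class, take the difference at ωB97M-V/def2-TZVP to be its value at B3LYP-D3(BJ)/def2-SVP: within 1.0 kcal/mol of that value eight times out of ten; in 66 of the 82 ranked pairs the lower member stays the same; single reaction energies are shifted at least twice as much, 7.9 kcal/mol against 0.5 kcal/mol in the median; agreement between the two settings is counted; the accuracy of either level is a separate matter.

Held against that rule, this pair's difference changes by 1.6 kcal/mol, outside the rule's 1.0 kcal/mol; the call is too close at B3LYP-D3(BJ)/def2-SVP; at ωB97M-V/def2-TZVP the lower reaction energy belongs to the bromo member.

How often such an estimate holds was counted on some computed cases of the class; for further cases it may hold less often.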